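The bonds to be made and broken lie among the named atoms of `NC(N)[CH2:6][CH2:7][NH2:8]>>[NH2+:8]=[CH-:7].NC(N)[CH3:6]`. Sorted by what happens to the bonds, this step stands with steps that start from one molecule, from two public data sets, recomputed alike, in which likewise a carbon-hydrogen bond forms, a carbon-carbon bond breaks, a carbon-hydrogen bond breaks and a carbon-nitrogen single bond becomes a double bond. Of a structure only the changing bonds, and which of them have an atom in common, decide on membership; 10 non-hydrogen atoms is the largest member's size. The reactant is propane-1,1,3-triamine, a single molecule with a chain of three carbons. C7 is a methylene carbon at one end of the chain; it bears the amino nitrogen N8, the hydrogen H7 and one further hydrogen, and it is joined to C6. C6, the middle carbon, is a methylene carbon with two hydrogens of its own. Its other neighbour is the unlabelled carbon at the opposite end, which carries two amino groups and one hydrogen. The hydrogen H7 leaves C7 as C7-H7 breaks, and it ends up on C6, where C6-H7 forms. C6-C7 breaks, and the chain parts in two. C7-N8 rises to a double bond. Two molecules result. One is ethane-1,1-diamine, in which C6 is now a methyl carbon. The other is a fragment of two heavy atoms, in which C7 bears one hydrogen and a formal negative charge, and N8 bears two hydrogens and a formal positive charge. At the saddle point, three of the four named atoms form a ring, and the other labelled atom lies outside it. Geometries from B3LYP-D3(BJ)/def2-SVP; on them electronic energies in the gas phase, barriers from the minimum at the reactant end of the path. 77.8 kcal/mol at B3LYP/def2-SVP, 77.7 kcal/mol at B3LYP-D3(BJ)/def2-SVP: this step's barrier moves by -0.1 kcal/mol between the two. Of its class 94 steps are computed alike: for them that move has a median of 0.0 kcal/mol, and eight of ten lie between -0.5 kcal/mol and +0.4 kcal/mol: this step lies inside that span. A small median move, 0.0 kcal/mol: the allowance is what to mind; take the barrier at B3LYP/def2-SVP of a next step computed alike and add the median of its class; the barrier at B3LYP-D3(BJ)/def2-SVP should lie within 0.5 kcal/mol of that: it held in eight of ten or more of these steps. This step's own barriers, 77.8 kcal/mol at B3LYP/def2-SVP and 77.7 kcal/mol at B3LYP-D3(BJ)/def2-SVP, differ by 0.1 kcal/mol; the class's median added gives a sum of 77.8 kcal/mol, 0.1 kcal/mol away: within the allowance. This step is itself among the 94 steps counted.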